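`F[C@@H:7]([CH2:9][CH:5]=[CH2:1])[CH:6]=[CH2:2]`

I start with what stays put. Both reactants carry the same six reacting carbons, and the same bonds change. C1-C2 forms. C9-C7 breaks. C5-C9 rises to a double bond, and C7-C6 does the same. C1-C5 drops to a single bond, and C6-C2 does likewise. In both cases the reacting atoms form a ring of six atoms at the saddle point, a chair.

Now the one change. The fluoro member is `F[C@@H:7]([CH2:9][CH:5]=[CH2:1])[CH:6]=[CH2:2]`. The hydroxy member is `O[C@@H:7]([CH2:9][CH:5]=[CH2:1])[CH:6]=[CH2:2]`. The varied group stands on C7. C7 is an end of the breaking bond, an atom that gives up a bond in the step.

My questions. What does the swap do to the barrier? How long is C9-C7 at each saddle point? How long is C1-C2? How evenly do the bonds change? Where does each step end?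

Energies need a convention: barriers are counted from the reactant at its lowest located minimum; unless something else is named they are given in electronic energy, in the gas phase, at ωB97M-V/def2-TZVP//B3LYP-D3(BJ)/def2-SVP. With that fixed, the calculation finds that going from the fluoro member to the hydroxy member lowers the barrier in electronic energy above the reactant at its lowest located minimum at ωB97M-V/def2-TZVP//B3LYP-D3(BJ)/def2-SVP in the gas phase by 1.3 kcal/mol, from 38.9 kcal/mol to 37.6 kcal/mol.

Now I look at the two saddle points. The group stands on C7. I take C9-C7 next. In the optimised structures, C9-C7 at the transition state of the hydroxy member, 2.11 Å, is longer than that bond at the transition state of the fluoro member, 2.05 Å. Then the new bond at the other end of the ring: C1-C2 at the transition state of the fluoro member, 2.07 Å, is shorter than that bond at the transition state of the hydroxy member, 2.18 Å. Within the fluoro member, C1-C2 at the transition state of the fluoro member, 2.07 Å, and C9-C7, 2.05 Å, are about the same. Within the hydroxy member, C9-C7 at the transition state of the hydroxy member, 2.11 Å, is shorter than C1-C2, 2.18 Å.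

How far have the bonds come? I need a definition: bond orders are Wiberg bond orders in the IAO basis, at B3LYP-D3(BJ)/def2-SVP. On that scale, the mean share of their change in bond order that the two forming and breaking bonds have made at the transition state of the fluoro member, 51%, and that at the transition state of the hydroxy member, 49%, are about the same. As for position along the path, the transition state is central in both members. On the evenness of the bond changes, the synchronicity at the transition state of the hydroxy member, 0.86, is smaller than that at the transition state of the fluoro member, 0.97.

Where does each step end? Computed for both sides, the reaction energy in electronic energy between the separate, relaxed molecules of the two sides at ωB97M-V/def2-TZVP//B3LYP-D3(BJ)/def2-SVP in the gas phase for the fluoro member, 0.6 kcal/mol, is higher than that for the hydroxy member, -4.6 kcal/mol.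

One check at the level of the geometries themselves: the barrier in electronic energy above the reactant at its lowest located minimum at B3LYP-D3(BJ)/def2-SVP in the gas phase for the hydroxy member, 31.0 kcal/mol, is lower than that for the fluoro member, 33.5 kcal/mol.

Which C1-C2 distance at the transition state goes with which barrier?

In this pair the lower barrier in electronic energy above the reactant at its lowest located minimum at ωB97M-V/def2-TZVP//B3LYP-D3(BJ)/def2-SVP in the gas phase goes with the longer C1-C2 distance at the transition state.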